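`C/[C:1]([N:4]=[N+:7]=[N-:5])=[N:6]\c1cccc(Cl)c1`

Start at C1, the carbon where the action is centred. It carries a methyl group and has two nitrogen neighbours. One is N4, which opens the azide chain N4, N7, N5, with the formal positive charge on N7 and the formal negative charge on the end atom N5. The other is N6, joined to C1 by a double bond and carrying a phenyl ring with a chlorine at its meta position. Written out, the step runs `C/[C:1]([N:4]=[N+:7]=[N-:5])=[N:6]\c1cccc(Cl)c1>>C[c:1]1[n:4][n:7][n:5][n:6]1-c1cccc(Cl)c1`.

What must happen to get from left to right? Look at the two ends: N5 on the chain and N6 on the imine side. A new bond N6-N5 forms, so a ring closes. The product on the right has a five-membered ring of one carbon and four nitrogens, and the chlorophenyl group stays on N6.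

The step drawn here, read from left to right, is an azide-tetrazole ring closure.

The saddle point of this step and the minima on both sides were optimised at B3LYP-D3(BJ)/def2-SVP, and every other level you will see today is a single point on those geometries. So what are the open questions? How high is the barrier, how far does that number differ from level to level, and what does the reaction energy come to?

Before the first number, note that barriers are counted from the reactant at its lowest located minimum; unless something else is named they are given in electronic energy, in the gas phase, at B3LYP-D3(BJ)/def2-SVP.

Begin with the level that keeps the same functional and swaps the basis set. Set against B3LYP-D3(BJ)/def2-SVP, B3LYP-D3(BJ)/6-31G(d)//B3LYP-D3(BJ)/def2-SVP lowers the barrier, counted from the reactant at its lowest located minimum, by 2.0 kcal/mol, both in electronic energy in the gas phase. Now take the level with another functional and another basis set. Set against B3LYP-D3(BJ)/def2-SVP, ωB97X-D/def2-TZVP//B3LYP-D3(BJ)/def2-SVP raises the barrier, counted from the reactant at its lowest located minimum, by 2.1 kcal/mol, both in electronic energy in the gas phase.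

And the barriers themselves, how high are they? On the geometries optimised at B3LYP-D3(BJ)/def2-SVP, the saddle point's and those of the minima on both sides, the barrier in electronic energy above the reactant at its lowest located minimum in the gas phase comes to 14.5 kcal/mol at B3LYP-D3(BJ)/def2-SVP, 12.5 kcal/mol at B3LYP-D3(BJ)/6-31G(d) and 16.6 kcal/mol at ωB97X-D/def2-TZVP.

What about the two ends of the step, the reactant `C/C(N=[N+]=[N-])=N\c1cccc(Cl)c1` and the product `Cc1nnnn1-c1cccc(Cl)c1`? For this pair the calculation gives a reaction energy in electronic energy between the separate, relaxed molecules of the two sides at B3LYP-D3(BJ)/def2-SVP in the gas phase that comes to -10.9 kcal/mol. Next to it stands a reaction energy in electronic energy between the separate, relaxed molecules of the two sides at B3LYP-D3(BJ)/6-31G(d)//B3LYP-D3(BJ)/def2-SVP in the gas phase that comes to -14.1 kcal/mol. Then comes a reaction energy in electronic energy between the separate, relaxed molecules of the two sides at ωB97X-D/def2-TZVP//B3LYP-D3(BJ)/def2-SVP in the gas phase that comes to -15.2 kcal/mol.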